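The reaction as drawn, `C[Si](C)(C)[CH:5]=[N+:8]=[N-:2].C[C:1]1=[CH:3]C(=O)OC1=O>>C[Si](C)(C)[C@@H:5]1[N:8]=[N:2][C@@:1]2(C)C(=O)OC(=O)[C@@H:3]12`, carries a trimethylsilyl group on C5 and a methyl group on C1. As drawn, from left to right, this step is a 1,3-dipolar cycloaddition of a diazo compound to an alkene.

The first reactant, `C[Si](C)(C)[CH:5]=[N+:8]=[N-:2]`, is trimethylsilyldiazomethane. Its carbon C5 bears the trimethylsilyl group and one hydrogen and is joined to N8, which carries the formal positive charge, while the terminal nitrogen N2 carries the formal negative charge. The second reactant, `C[C:1]1=[CH:3]C(=O)OC1=O`, is citraconic anhydride, a cyclic anhydride whose five-membered ring holds one oxygen, two carbonyl carbons and the alkene carbons C1 and C3. C1 bears the methyl group, C3 bears one hydrogen, and each of these two atoms is bonded to one carbonyl carbon of the ring.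

Each end of the diazo unit meets one alkene carbon. The new bond C5-C3 forms, and the new bond N2-C1 forms in the same step. C5-N8 drops to a single bond, and C3-C1 drops to a single bond. The product, `C[C@@:1]12[N:2]=[N:8][C@@H:5]([Si](C)(C)C)[C@@H:3]1C(=O)OC2=O`, has a new five-membered ring of C5, N8, N2, C1 and C3, with a double bond drawn between the two nitrogens and the formal charges gone. This ring shares the C3-C1 bond with the anhydride ring, whose oxygen and two carbonyl groups carry over as drawn. C5 now bears the trimethylsilyl group, one hydrogen, N8 and C3; C1 bears the methyl group, a carbonyl carbon, N2 and C3; C3 bears one hydrogen, a carbonyl carbon, C1 and C5. All three are drawn as stereocentres.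

Gas phase, electronic energies, barriers from the separated molecules; the geometries come from B3LYP-D3(BJ)/def2-SVP. 5.9 kcal/mol at B3LYP-D3(BJ)/def2-SVP, 10.5 kcal/mol at ωB97M-V/def2-TZVP: this step's barrier moves by +4.6 kcal/mol between the two. The 633 steps of its class computed alike show +4.0 kcal/mol in the median for that change, eight of ten between +3.2 kcal/mol and +5.8 kcal/mol: this step lies inside that span. In eight of ten or more of these steps the class's median, added to the barrier at B3LYP-D3(BJ)/def2-SVP, gave the barrier at ωB97M-V/def2-TZVP to within 1.8 kcal/mol: on a next step of the class computed alike allow for that much. This step's own sum, 9.9 kcal/mol, misses its barrier at ωB97M-V/def2-TZVP by 0.6 kcal/mol: within the allowance.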